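`COC[C@@H:4]1[C:8](=O)[CH:1]=[C:5]1OC`

Which bonds have to be made and broken among C4, C8, C1 and C5 in `COC[C@@H:4]1[C:8](=O)[CH:1]=[C:5]1OC>>COC/[CH:4]=[C:5](\OC)[CH:1]=[C:8]=O`? As drawn, from left to right, this step is an electrocyclic ring opening of a cyclobutenone to a vinylketene. The reactant is a ring of four carbons, joined C4 to C8, C8 to C1, C1 to C5 and C5 back to C4. C8 is the ketone carbon, with its oxygen held by a double bond. C1 bears one hydrogen and is double-bonded to C5, which carries a methoxy group. C4 is the stereocentre of the ring: it bears one hydrogen and a methoxymethyl group. One bond breaks, C8-C4, and the ring opens there. No pair of atoms that stood apart becomes joined. C8-C1 rises to a double bond, C5-C4 rises to a double bond, and C1-C5 drops to a single bond. The product is an open chain. C8 now holds two double bonds, one to C1 and one to oxygen, and forms the ketene end. C4 is now an alkene carbon, and as drawn its methoxymethyl group stands on the same side of C5-C4 as the methoxy group on C5. On geometries from B3LYP-D3(BJ)/def2-SVP throughout: electronic energies in the gas phase, with barriers from the reactant at its lowest located minimum. This step's barrier is 24.2 kcal/mol at B3LYP-D3(BJ)/def2-SVP and 22.3 kcal/mol at B3LYP-D3(BJ)/def2-TZVP: it moves by -1.9 kcal/mol. Eight of ten of the 614 steps of its class computed alike show a move between -2.2 kcal/mol and -0.7 kcal/mol, with a median of -1.3 kcal/mol: this step lies inside that span. Add the class's median to a barrier at B3LYP-D3(BJ)/def2-SVP: in eight of ten or more of these steps the sum lay within 0.9 kcal/mol of the barrier at B3LYP-D3(BJ)/def2-TZVP; on a next step of the class allow for as much. Taken as it is, this step's barrier at B3LYP-D3(BJ)/def2-SVP misses the one at B3LYP-D3(BJ)/def2-TZVP by 1.9 kcal/mol; with the median added the sum reads 22.9 kcal/mol and misses by 0.6 kcal/mol: within the allowance. This step is itself among the 614 steps counted.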